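Which groups sit at the reacting atoms? Each reactant carries a methyl group and an ethyl group on one carbon, and that carbon is double-bonded to a carbonyl carbon: `CC[C:7](C)=[C:1]=O.CC[C:4](C)=[C:5]=O>>CC[C@@:7]1(C)[C:1](=O)[C@:4](C)(CC)[C:5]1=O`.

The step drawn here, read from left to right, is a [2+2] cycloaddition of two ketenes to a cyclobutane-1,3-dione.

Which atom is which? One ketene has the methyl and ethyl groups on C7, which is double-bonded to C1, and C1 bears the oxygen. The other ketene has them on C4, which is double-bonded to C5, and C5 bears the oxygen. The two molecules have one and the same constitution, and only the labels tell them apart.

Which bonds change? C7-C5 forms and C1-C4 forms, each joining the substituted carbon of one ketene to the carbonyl carbon of the other. C7-C1 drops to a single bond, and C4-C5 drops to a single bond.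

What does the product look like? Its four-membered ring runs C7, C1, C4, C5, with the carbonyl carbons C1 and C5 across from each other. The drawing fixes a configuration at C7 and at C4.

Every structure stays as optimised in the gas phase; a solvent model changes the energy alone; all barriers rest on electronic energies from B3LYP-D3(BJ)/def2-SVP; barriers are heights above the separated molecules. This step's barrier is 14.3 kcal/mol in the gas phase and 9.1 kcal/mol in a conductor-like polarizable continuum model of acetonitrile, a shift of -5.2 kcal/mol with the change of medium. Looking at all 45 counted steps of this class, the median shift of the barrier is -4.7 kcal/mol; eight of ten lie between -6.5 kcal/mol and -3.3 kcal/mol; this step belongs to those counted and lies within that span. Turning to a further step of this class, the estimate of the barrier in the conductor-like model of acetonitrile is the value in the gas phase less 4.7 kcal/mol; that estimate has a margin of 1.8 kcal/mol, the span's greatest distance from the median; what the margin covers is the shift's spread among the counted steps, not a model's error. For the step at hand, 14.3 kcal/mol less 4.7 kcal/mol gives 9.6 kcal/mol; in the conductor-like model of acetonitrile the calculation finds 9.1 kcal/mol; the gap, 0.5 kcal/mol, lies inside the margin; the barrier in the gas phase, left as it is, lies 5.2 kcal/mol from the value computed in the conductor-like model of acetonitrile.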